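The forecaster saw the structures and which bonds change, and nothing more: it saw no energy, no length and no charge from any calculation. The step in question is `O=[S:10]1(=O)[CH2:3][CH:6]=[CH:5][C:2](c2cccc(C(F)(F)F)c2)=[CH:8][CH2:7]1>>O=[S:10]=O.FC(F)(F)c1cccc(/[C:2](=[CH:5]/[CH:6]=[CH2:3])[CH:8]=[CH2:7])c1`. The step drawn here, read from left to right, is a cheletropic loss of sulfur dioxide from a 2,7-dihydrothiepine 1,1-dioxide to a hexa-1,3,5-triene whose middle double bond is cis along the chain.

What can be read off the drawing? The ring holds seven atoms: S10, C3, C6, C5, C2, C8 and C7. C3 and C7 are the two methylene ends bonded to S10, and the aryl group bearing the trifluoromethyl group sits on C2. Only hydrogens stand on C6 and C5. C3-S10 and C7-S10 break. In the drawing C3-C6, C5-C2 and C8-C7 rise to double bonds, and C6-C5 and C2-C8 drop to single bonds.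

What may one say in advance from that alone? Three things have to be known: the height of the climb, the two distances to sulfur at the transition state, and the look of that transition state. On the height, the forecaster reasoned that the gain of a conjugated triene and a very stable small molecule would keep the climb accessible. On the distances, the forecaster reasoned that partial radical or allylic character would develop over C7, C8 and C2 as C7-S10 lengthens, and that the aryl ring could delocalize it. The forecaster expected no such help on the C3 side, and it expected C7-S10 to stretch further than C3-S10. On the look, the forecaster reasoned that the bonds to sulfur would be breaking while the triene would not yet be planar and the sulfur dioxide not yet free. It concluded that the transition state should be central.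

Now each of these has to be tested. Is there one event to speak of at all? The path has a single stage, and its transition state has a single imaginary frequency of 248i cm-1.

Energies are given in electronic energy at ωB97M-V/def2-TZVP//B3LYP-D3(BJ)/def2-SVP in the gas phase, unless something else is named, and a barrier is counted from the reactant at its lowest located minimum. How high, then, is the climb? The calculation gives a barrier in electronic energy above the reactant at its lowest located minimum at ωB97M-V/def2-TZVP//B3LYP-D3(BJ)/def2-SVP in the gas phase that comes to 37.4 kcal/mol. The blind forecast of 26.0 kcal/mol for the barrier in electronic energy above the reactant at its lowest located minimum at ωB97M-V/def2-TZVP//B3LYP-D3(BJ)/def2-SVP in the gas phase was 11.4 kcal/mol too low. The step as a whole comes with a 21.2 kcal/mol reaction energy in electronic energy between the separate, relaxed molecules of the two sides at ωB97M-V/def2-TZVP//B3LYP-D3(BJ)/def2-SVP in the gas phase.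

What of the two bonds to sulfur? The starting point is a C3-S10 distance of 1.85 Å at the reactant end of the path and a C7-S10 distance of 1.85 Å. At the saddle point the optimised structure has a C3-S10 distance of 2.26 Å at the transition state. The forecast of 2.25 Å for C3-S10 was 0.01 Å too short, which counts as a hit. The other bond shows a C7-S10 distance of 2.52 Å. The forecast of 2.40 Å for C7-S10 was 0.12 Å too short, which counts as a hit.

How is the motion over the barrier shared out? C3-S10 makes up 64% of the stretching of the two breaking bonds in the imaginary mode, and C7-S10 makes up 36% of the stretching of the two breaking bonds in the imaginary mode.

By bond order is meant the Wiberg bond order in the IAO basis, by charge the IAO charge, at B3LYP-D3(BJ)/def2-SVP. With those measures in hand, how far have the bonds come? The saddle point shows a bond order of 0.33 for C3-S10 at the transition state and a bond order of 0.20 for C7-S10. In the carbon chain the calculation has a bond order of 1.45 for C3-C6, a bond order of 1.43 for C5-C2 and a bond order of 1.60 for C8-C7. Next to these stand a bond order of 1.37 for C6-C5 and a bond order of 1.25 for C2-C8.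

Has charge moved on the atoms of the breaking bonds? At the sulfur the calculation places 1.90 e on S10 at the reactant end of the path and 1.47 e on S10 at the transition state. One methylene end shows -0.44 e on C3 at the reactant end of the path and -0.34 e on C3 at the transition state. The other shows -0.44 e on C7 at the reactant end of the path and -0.29 e on C7 at the transition state.

One last thing has to be known: where the saddle point stands between the two ends of the path. C3-S10 stands at 57% of its change in bond order, and C7-S10 stands at 73% of its change in bond order. At the transition state, C7-S10 is further along than C3-S10. On average the two breaking bonds stand at 65% of their change in bond order at the transition state, with a synchronicity of 0.88 at the transition state. The blind forecast that the transition state would be central does not hold: the transition state is late.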